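Student: How does the ring nitrogen of this amide pick up its new carbon, and what does that cost in energy?

Tutor: Let us begin at the reactant end of the path and read the two sides as drawn: `CN(C)C(=O)c1cc[n:4]cc1.N#C[CH2:7][Br:6]>>CN(C)C(=O)c1cc[n+:4]([CH2:7]C#N)cc1.[Br-:6]`. Take the left side one molecule at a time. The left-hand molecule is built on a six-membered ring of five carbons and one nitrogen. That nitrogen is N4, and as drawn it carries no substituent and no formal charge. The dimethylamide group stands on the ring carbon across from N4. The right-hand molecule has a methylene carbon, C7, with two hydrogens. C7 is bonded to Br6 on one side and to a cyano group on the other.

Now read the right side of the arrow. N4 is bonded to C7 there and carries a formal positive charge. The cyano group stays on C7, and the dimethylamide group stays on its ring carbon. Br6 stands alone as bromide, with a formal negative charge. Every other bond reads the same on both sides, so the list of changes has two entries: N4-C7 forms, and C7-Br6 breaks.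

The step drawn here, read from left to right, is a Menshutkin-type alkylation of an azine at nitrogen by an alkyl halide.

Along the path the bonds change in one stage.

What remains open is how the path runs between these two sides, and we will take that up one question at a time. Two conventions come in here, so that each number can be read. Barriers are counted from the complex of the two partners; unless something else is named they are given in electronic energy, in a conductor-like polarizable continuum model of acetonitrile, at B3LYP-D3(BJ)/ma-def2-SVP (with p functions on hydrogen); the geometries were optimised in that medium too. The bond orders are of Wiberg's kind, in the IAO basis and the charges are IAO charges.

Now walk from the reactant end toward the product end, with your eye on C7, the atom that belongs to both changing bonds. How long are N4-C7 and C7-Br6 at a point on the way up, and how high does that point stand? At 26% of the stretch of the path in which the bonds change the electronic energy at B3LYP-D3(BJ)/ma-def2-SVP (with p functions on hydrogen) in a conductor-like polarizable continuum model of acetonitrile is 10.6 kcal/mol above the complex of the two partners, with N4-C7 at 2.32 Å (bond order 0.15), C7-Br6 at 2.24 Å (0.73).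

Where does the transition state lie? The transition state comes at 46% of the stretch of the path in which the bonds change. Judged by how far the bond changes have come at the transition state, 42% on average (under 40% early, over 60% late), the transition state is central; the per cent of the stretch says where it lies on the way, which is another measure.

How high does that transition state stand? The calculation gives a 13.8 kcal/mol barrier in electronic energy above the complex of the two partners at B3LYP-D3(BJ)/ma-def2-SVP (with p functions on hydrogen) in a conductor-like polarizable continuum model of acetonitrile. Beside that figure stands a 21.1 kcal/mol barrier in electronic energy above the complex of the two partners at ωB97M-V/def2-TZVP//B3LYP-D3(BJ)/ma-def2-SVP (with p functions on hydrogen) in a conductor-like polarizable continuum model of acetonitrile.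

Now return to C7 and its two neighbours in the changing bonds, N4 and Br6. At 51% of the stretch of the path in which the bonds change the electronic energy at B3LYP-D3(BJ)/ma-def2-SVP (with p functions on hydrogen) in a conductor-like polarizable continuum model of acetonitrile is 13.5 kcal/mol above the complex of the two partners, with N4-C7 at 2.08 Å (bond order 0.38), C7-Br6 at 2.48 Å (0.44). At 51% of that stretch the path is not yet at its end: the energy there lies 33.0 kcal/mol above the minimum at the product end of the path. The step as a whole carries a reaction energy in electronic energy between the minima at the two ends of the path at B3LYP-D3(BJ)/ma-def2-SVP (with p functions on hydrogen) in a conductor-like polarizable continuum model of acetonitrile that comes to -19.5 kcal/mol.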